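At the saddle point of `CC[C:7]#[N+:5][O-:8].O=C/[CH:6]=[CH:2]/C(F)(F)F>>CC[C:7]1=[N:5][O:8][C@H:6](C=O)[C@H:2]1C(F)(F)F`, the reacting atoms form a ring of five: C7, N5 and O8 from the nitrile oxide, C6 and C2 from the alkene. The nitrile oxide supplies a three-atom unit: C7 carries the ethyl group and a triple bond to N5, N5 bears a formal positive charge, and O8, singly bonded to N5, bears a formal negative charge. The alkene supplies two atoms: C6 carries the aldehyde group, C2 carries the trifluoromethyl group, and each has one hydrogen. Its double bond is drawn trans. Two new bonds close the ring: C7-C2 forms at the carbon end of the three-atom unit, and O8-C6 forms at its oxygen end. C7 is therefore joined to the carbon bearing the trifluoromethyl group, and O8 to the carbon bearing the aldehyde group, which fixes the regiochemistry as drawn. In the same step, C7-N5 drops to a double bond and C2-C6 drops to a single bond. N5 and O8 stay joined by a single bond as drawn, and neither carries a formal charge in the product. The product is a five-membered ring, an isoxazoline, with the ethyl group on C7 and with a defined configuration drawn at C6 and at C2. At the transition state the aldehyde's carbonyl group is s-cis to the reacting C2-C6 double bond. How high is the barrier for this ring closure?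

Energies are electronic, at B3LYP-D3(BJ)/def2-SVP; the barrier is counted from the complex of the two partners; each number in a solvent rests on single points at the gas-phase geometries and is set against the gas phase; 0.5 kcal/mol or less counts as about the same. The calculation gives this ring closure a barrier of 10.8 kcal/mol in the gas phase. In the conductor-like model acetonitrile raises the barrier by 0.5 kcal/mol and toluene raises it by 0.3 kcal/mol: both count as about the same as in the gas phase. In SMD acetonitrile raises the barrier by 0.6 kcal/mol and toluene raises it by 0.7 kcal/mol. The conductor-like model and SMD lie within 0.5 kcal/mol of each other in the barrier, for each solvent. The charges are IAO charges. The labelled atoms are C7, the carbon bearing the ethyl group, N5 and O8 of the nitrile oxide, and the alkene carbons C6, bearing the aldehyde group, and C2, bearing the trifluoromethyl group; at them C7-C2 and O8-C6 form, C7-N5 drops to a double bond and C2-C6 drops to a single bond. At the transition state the labelled atoms bear about as much charge, signs aside, as at the reactant end of the path. Of every 100 steps computed alike whose labelled atoms bear about as much charge, signs aside, at the transition state, acetonitrile in the conductor-like model lowers the barrier in 48, leaves it about the same in 35 and raises it in 17: this step is one of the 35 with about the same barrier; in SMD acetonitrile raises this step's barrier.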